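A: The step as drawn: `c1c(c2c(cc1)[C@H](NCC#C)CC2)OCCc1[c:6]c(ccc1Cl)N(C(=O)CO)C[CH:4]=[CH2:2]>>C(N[C@@H]1CCc2c(cccc12)OCCc1[c:6]2c(ccc1Cl)N(C[C@H:4]2[CH2:2])C(CO)=O)C#C`. C4-C6 has to form, no bond has to break, and C4-C2 drops to a single bond.

B: What sits on those atoms?

A: C6 is the ring carbon with the open valence. Its two ring neighbours are the carbon bearing nitrogen and the carbon bearing the two-carbon chain to the ether oxygen. The chlorine stands one ring atom beyond that chain. The nitrogen also carries the hydroxyacetyl group and the allyl group. C4 is the inner alkene carbon, joined through one methylene to nitrogen, and C2 is the terminal methylene.

B: And the drawn product?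

A: Read left to right, the step is a five-membered ring closure by an aryl radical on an allyl group. In the product, C2 is a methylene carrying the unpaired electron, and it hangs on C4 of the new ring.

B: How long is the forming bond at the transition state? Has the alkene bond stretched there?

A: The calculation finds C4-C6 at 2.32 Å at the saddle, beside C4-C2 of length 1.35 Å at the saddle.

B: What are the lengths on either side of that picture?

A: The optimised structures give a C4-C2 length of 1.33 Å at the path's start, then C4-C2 at 1.49 Å in the path's last minimum with C4-C6 measuring 1.52 Å at the end of the path.

B: How high is the barrier to this closure?

A: The source of both energies and geometries is OrbMol v2, which is a neural network potential. Throughout, the scale is gas-phase electronic energy, from the minimum at the start of the path. The closure has a 1.8 kcal/mol barrier. The path started from a single starting conformer.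

B: And where does the step come out in energy?

A: The calculation puts it at a -34.5 kcal/mol reaction energy, from start to end of the path. The potential mimics ωB97M-V in def2-TZVPD.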